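Question: in the step `CS[C:3](=[S:4])[O:5][CH2:9][C@@H:8](C)C=O>>CS[C:3]([SH:4])=[O:5].C[C:8](C=O)=[CH2:9]`, which bonds change, between which atoms, and what barrier does the step carry?

The ring of atoms in which the bonds change is the ring of six reacting atoms at the saddle point: H8, S4, C3, O5, C9 and C8, with H8 bonded to both S4 and C8 in that ring. The step drawn here, read from left to right, is a Chugaev elimination.

The reactant `CS[C:3](=[S:4])[O:5][CH2:9][C@@H:8](C)C=O` is one open chain. A methylthio group stands on C3. C3 carries a double bond to S4 and a single bond to O5, and O5 is joined to the methylene carbon C9. C9 is bonded to C8, the stereocentre of the molecule as drawn. Besides C9, C8 bears H8, a methyl group and a formyl group. S4 is bonded to C3 alone.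

The drawn structures call for six changes among these atoms: one bond forms, two break and three change their order. The H8-S4 bond forms. The H8-C8 bond breaks. The C9-O5 bond breaks, and this parts the chain into two molecules. C8-C9 rises to a double bond, O5-C3 rises to a double bond, and C3-S4 drops to a single bond. The methylthio, methyl and formyl groups lie outside the six reacting atoms and keep their bonds as drawn.

In `CS[C:3](=[O:5])[SH:4]`, S4 now bears the former H8, and C3 has its new double bond to O5. In `[CH2:9]=[C:8](C)C=O`, the new double bond gives a methylene end at C9, and C8 is a stereocentre no longer.

B3LYP-D3(BJ)/def2-SVP, gas phase, for energies, geometries and harmonic frequencies alike; in this class one molecule passes through the saddle point, and both barriers count from the reactant at its lowest located minimum. The energy that vibrations keep at absolute zero, the zero-point energy, differs between starting point and saddle point: that difference is added. 34.9 kcal/mol in electronic energy, 29.7 kcal/mol with zero-point energy: a correction of -5.2 kcal/mol. Over 109 counted reactions of the class: a median of -4.5 kcal/mol, -5.2 kcal/mol to -3.6 kcal/mol for four in five. For a further reaction of the class: its electronic barrier less 4.5 kcal/mol, margin 0.9 kcal/mol: enough in at least four of five counted reactions. Here: 34.9 kcal/mol less 4.5 kcal/mol leaves 30.4 kcal/mol, against 29.7 kcal/mol computed: 0.7 kcal/mol apart, inside the margin.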